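Notes to self on a forecast checked against a calculation. The forecaster could see the drawn structures, the list of bonds that change, and what was asked; it could see no number at all. The reactants are `CN[CH:4]=[O:5]` and `C[C:6](=O)[CH:3](C)[CH3:7]`, the products `C[CH:3]=[CH2:7]` and `CN[CH:4]([OH:5])[C:6](C)=O`. Reading the drawings: C6-C4 forms and H7-O5 forms, C3-C6 breaks and C7-H7 breaks. C3-C7 rises to a double bond, and C4-O5 drops to a single bond. The reacting atoms C4, O5, H7, C7, C3 and C6 make a ring of six at the transition state.

Now the reasoning. The forecaster argued that two strong sigma bonds have to be given up without any group nearby to help them. It reasoned that the amide carbonyl would be a poor electrophile at C4, because the nitrogen lone pair feeds into it, and that this should push the barrier up. Handing over an acyl group was thought to be costly in itself, and the forecaster expected a very demanding climb from the separate reactants. For the geometry, the forecaster reasoned that the acyl group would have to detach a good deal from C3 before it could bond to such a weak partner, so the carbon-carbon bond should be heavily stretched. The hydrogen was expected to sit about in the middle between C7 and O5 or somewhat beyond. The forecaster judged that this much bond breaking would make the transition state late.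

The RGD1 data set gives the saddle point and the energies: electronic energies at B3LYP-D3/TZVP in the gas phase, each side as the set optimised it, each molecule on its own. Ours, on the set's geometries, are the bond orders (Wiberg, IAO basis) and the IAO charges, at B3LYP-D3(BJ)/def2-SVP. The set assigned the saddle point to this reaction with a trained classifier, and it reports no path followed from it at a DFT level.

Geometry comes before energies in these notes. The optimised saddle point has C3-C6 at 2.17 Å at the transition state. The forecast of 2.20 Å for C3-C6 is 0.03 Å longer than the calculated value and counts as a hit. The hydrogen's old bond is next, with C7-H7 at 1.29 Å. On that length: the forecast of 1.35 Å for C7-H7 is 0.06 Å longer than the calculated value and counts as a hit. The two new contacts are C6-C4 at 1.92 Å and H7-O5 at 1.29 Å.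

Bond orders say how much of each bond is there. The bond order of C3-C6 at the transition state, 0.36, is smaller than that of C7-H7, 0.50. The bond order of C6-C4 at the transition state, 0.50, is larger than that of H7-O5, 0.37. The two bonds that only change order show a bond order of 1.33 for C3-C7 at the transition state and a bond order of 1.29 for C4-O5. For the hydrogen and its two partners, at the transition state, C7-H7 and H7-O5 are about equally far along.

As shares of the change: C3-C6 has made 63% of its change in bond order at the transition state, and C6-C4 has made 54% of its change in bond order. Over the set, the four forming and breaking bonds have made 52% of their change in bond order on average. Where the saddle point sits: the blind forecast that the transition state would be late does not hold: the saddle point is central.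

Then the energies. The two sides differ by a 28.4 kcal/mol reaction energy. The way back has a reverse barrier of 55.1 kcal/mol above the separate products. In the forward direction the calculation finds a barrier above the separate reactants that comes to 83.5 kcal/mol. The blind forecast of 86.0 kcal/mol for the barrier lies 2.5 kcal/mol over the calculated value.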